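`[CH:7]#[N+:1][S-:6].CN(C)C(=O)[CH:8]=[C:9](C)C>>CN(C)C(=O)[C@@H:8]1[S:6][N:1]=[CH:7][C:9]1(C)C`

`[CH:7]#[N+:1][S-:6].C[C:9](C)=[CH:8]c1ccncc1>>C[C:9]1(C)[CH:7]=[N:1][S:6][C@H:8]1c1ccncc1`

The two reactions drawn here belong to one class: read from left to right, each is a 1,3-dipolar cycloaddition of a nitrile sulfide to an alkene.

Same in the dimethylcarbamoyl member and the 4-pyridyl member: the nitrile sulfide, a three-atom chain in which C7, carrying one hydrogen, is triply bonded to N1, with S6 on N1. N1 bears the formal plus charge and S6 the formal minus. The alkene core is shared too: C9 carries two methyl groups and is double-bonded to C8, and C8 carries one hydrogen. Two bonds form, C7-C9 and S6-C8. No drawn bond breaks outright. C9-C8 drops to a single bond, and C7-N1 is triple in the reactant and double in the product. The one changed group is the remaining substituent on C8, an atom that gains a bond. In the dimethylcarbamoyl member, C8 is joined to a carbonyl carbon whose other substituent is a nitrogen with two methyl groups. In the 4-pyridyl member, C8 is joined to a pyridine ring through the ring carbon opposite the ring nitrogen. Each product is a five-membered ring of sulfur, nitrogen and three carbons, with one carbon-nitrogen double bond, one ring carbon carrying two methyl groups, and the changed group on the ring carbon bonded to sulfur.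

Both members' barriers are counted from the separated molecules; gaps of 1.0 kcal/mol or less are left uncalled; every barrier below is an electronic energy in the gas phase; no structure is optimised anew for either level: the geometries are those of B3LYP-D3(BJ)/def2-SVP. The barriers at B3LYP-D3(BJ)/def2-SVP are 4.6 kcal/mol for the dimethylcarbamoyl member and 6.3 kcal/mol for the 4-pyridyl member, a gap of 1.7 kcal/mol with the dimethylcarbamoyl member as the lower. At ωB97M-V/def2-TZVP one finds a barrier of 10.2 kcal/mol for the dimethylcarbamoyl member and of 12.0 kcal/mol for the 4-pyridyl member; the gap is 1.8 kcal/mol, and the lower barrier is the dimethylcarbamoyl member's. Between B3LYP-D3(BJ)/def2-SVP and ωB97M-V/def2-TZVP the two barriers move by +5.6 kcal/mol (the dimethylcarbamoyl member) and +5.7 kcal/mol (the 4-pyridyl member): the gap (the 4-pyridyl member's barrier less the dimethylcarbamoyl member's) goes from +1.7 kcal/mol to +1.8 kcal/mol and so moves by 0.1 kcal/mol. For the 522 pairs counted in this class, which 364 reactions make up, a gap moves by 0.4 kcal/mol in the median where a barrier moves by 5.1 kcal/mol (sizes alone), and by 0.8 kcal/mol or less in eight pairs of ten; counted over the 284 pairs whose gap is called at B3LYP-D3(BJ)/def2-SVP: the same order at ωB97M-V/def2-TZVP in 243, the other order in none, too close to call in 41; the count takes in this pair too. As for a further pair of this class, what the gap is at B3LYP-D3(BJ)/def2-SVP serves as the estimate at ωB97M-V/def2-TZVP, and eight of ten stay within 0.8 kcal/mol of that; a barrier by itself moves by 5.1 kcal/mol in the median, at least twice as far as a gap (0.4 kcal/mol); the 0.8 kcal/mol comes from the spread of the gaps' moves and says nothing of the error of either level. This pair's gap moves by 0.1 kcal/mol, within the allowance of 0.8 kcal/mol; and the order stands: the lower barrier is the dimethylcarbamoyl member's at B3LYP-D3(BJ)/def2-SVP and at ωB97M-V/def2-TZVP.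

How often such an estimate holds was counted on some computed cases of the class; for further cases it may hold less often.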